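`C/[C:2](C1OCCO1)=[S+:3]\[O-:5].FC(F)(F)[C:8]#[CH:1]>>C[C@@:2]1(C2OCCO2)[S:3][O:5][CH:1]=[C:8]1C(F)(F)F`

`C/[C:2](C1OCCO1)=[S+:3]\[O-:5].CO[C:8]#[CH:1]>>CO[C:8]1=[CH:1][O:5][S:3][C@:2]1(C)C1OCCO1`

Read from left to right, both reactions drawn here are of one class: each is a 1,3-dipolar cycloaddition of a sulfine (a thiocarbonyl oxide) to an alkyne.

What stays the same in the trifluoromethyl member and the methoxy member is the sulfine and the set of bonds that change. The sulfine carries a methyl group and a dioxolane ring, a five-membered ring with two oxygen atoms, on C2. C2 is double-bonded to S3, which bears the formal positive charge, and S3 is bonded to O5, which bears the formal negative charge. The partner in each member is a terminal alkyne with the triple bond C8-C1, and C1 carries hydrogen. In both reactions two new bonds form, C2-C8 and O5-C1. C2-S3 drops to a single bond, and C8-C1 is a double bond in the products. Nothing is drawn as breaking, and the formal charges on S3 and O5 are absent from the products. The one group that is changed stands on C8, directly on an atom of the new C2-C8 bond: in the trifluoromethyl member C8 is bonded to the carbon of a trifluoromethyl group, in the methoxy member to the oxygen of a methoxy group. Each product is a five-membered ring of C2, S3, O5, C1 and C8. In that ring C2 is a stereocentre bearing the methyl group and the dioxolane ring, and C8 retains the varied group.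

The geometries come from B3LYP-D3(BJ)/def2-SVP for both levels; both members' barriers are counted from the separated molecules; gaps of 1.0 kcal/mol or less are left uncalled; every barrier below is an electronic energy in the gas phase.

At B3LYP-D3(BJ)/def2-SVP, the trifluoromethyl member has a barrier of 8.7 kcal/mol and the methoxy member one of 13.9 kcal/mol: the trifluoromethyl member has the lower barrier, by 5.2 kcal/mol.

For the trifluoromethyl member the barrier at B3LYP-D3(BJ)/def2-TZVP is 18.7 kcal/mol, for the methoxy member it is 22.6 kcal/mol: the trifluoromethyl member has the lower barrier, by 3.9 kcal/mol.

The change from B3LYP-D3(BJ)/def2-SVP to B3LYP-D3(BJ)/def2-TZVP moves the trifluoromethyl member's barrier by +10.0 kcal/mol and the methoxy member's by +8.7 kcal/mol; the methoxy member's barrier less the trifluoromethyl member's makes a gap of +5.2 kcal/mol before the change and of +3.9 kcal/mol after, a move of 1.3 kcal/mol.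

Taking the counted pairs of the class together, 613 pairs of 496 reactions, the same change of level moves a barrier by 8.1 kcal/mol in the median and a pair's gap by 0.6 kcal/mol, sizes without sign; eight of ten gaps move by 1.0 kcal/mol or less; of the 310 pairs with a called gap at B3LYP-D3(BJ)/def2-SVP the order is the same at B3LYP-D3(BJ)/def2-TZVP for 244, the other way round for none and too close to call for 66; this pair is one of those counted.

Where a further pair of the class comes in, what the gap is at B3LYP-D3(BJ)/def2-SVP serves as the estimate at B3LYP-D3(BJ)/def2-TZVP, and eight of ten stay within 1.0 kcal/mol of that; against a gap's 0.6 kcal/mol, a barrier's own median move is 8.1 kcal/mol: twice as much or more; none of these numbers says how accurate either level is.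

Worked on this pair: a move of 1.3 kcal/mol, beyond the allowance of 1.0 kcal/mol; the trifluoromethyl member has the lower barrier at B3LYP-D3(BJ)/def2-SVP and at B3LYP-D3(BJ)/def2-TZVP alike: the order holds.

How often such an estimate holds was counted on some computed cases of the class; for further cases it may hold less often.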